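Let us put the step on the board: `[CH:5](/C(=O)OC)=[CH:7]/Cn1c(c2nccnc2n(c1=O)C)=O.C1[CH:9]=[CH:4][CH:8]=[CH:1]1.c1c(cccc1)Nc1c(c(c1Nc1ccccc1)=O)=O>>n1(c2nccnc2c(n(c1=O)C[C@@H:7]1[C@@H:5]([C@@H:1]2[CH:8]=[CH:4][C@H:9]1C2)C(=O)OC)=O)C.c1(c(Nc2ccccc2)c(c1=O)=O)Nc1ccccc1`. C7-C9 forms and C5-C1 forms, and these are the new bonds we have to make. C5-C7 becomes a single bond, C9-C4 and C8-C1 each drop to a single bond, and C4-C8 turns into a double bond. Read left to right, the step is a Diels-Alder reaction of an unsaturated carbonyl compound with a squaramide beside it.

Now we look at what sits on these atoms. C5 carries the ester group and one hydrogen. C7 carries a methylene group and one hydrogen, and that methylene group is bonded to a ring nitrogen lying between two carbonyl groups of the fused ring system. On the other partner, C9 and C1 are the two ends of the diene unit, linked to each other through the ring's methylene carbon, and in the product that carbon bridges them. The diphenylsquaramide is drawn unchanged on both sides of the arrow. The source of energies and structures is a neural network potential, OrbMol v2. The potential was trained to match ωB97M-V with def2-TZVPD. Energies and geometries both include a correction from a small network taught on related steps at the potential's target DFT level.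

C5 and C7 carry different groups, while C9 and C1 are alike as drawn. What does that do to the two new bonds? Which of C7-C9 and C5-C1 is the shorter at the transition state? C7-C9 at the saddle point, 2.07 Å, is shorter than C5-C1, 2.36 Å.

How much bonding does each of these distances carry? Here the Wiberg bond orders stem from GFN2-xTB. The two new bonds come out as C7-C9 with a bond order of 0.41 at the saddle point and C5-C1 with a bond order of 0.24. What about the bonds already present in the reactants? The alkene bond of the substrate shows C5-C7 with a bond order of 1.43 at the transition state. Around the diene unit we read C9-C4 with a bond order of 1.41, C4-C8 with a bond order of 1.40 and C8-C1 with a bond order of 1.50.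

That leaves the energy: how high does the barrier lie, and where does the step come to rest? Barriers are counted from the minimum on the reactant side, in gas-phase electronic energy; at the reactant end the molecules lie together as a single complex. The calculation gives this step a barrier that comes to 17.6 kcal/mol. For the overall change we write down a -20.7 kcal/mol reaction energy from one end of the path to the other, with the products still together as one complex. Only one starting conformer and arrangement of the partners was followed. A hydrogen bond that is not drawn joins a hydrogen on nitrogen of the diphenylsquaramide to a carbonyl oxygen (two bonds from C5) at all three points. Not drawn is a hydrogen bond at the saddle point and at the end, from another hydrogen on nitrogen of the diphenylsquaramide to a carbonyl oxygen (two bonds from C5). A hydrogen bond that is not drawn joins another hydrogen on nitrogen of the diphenylsquaramide to a carbonyl oxygen of the substrate (four bonds from C7) at the start. The carbonyl group on the alkene lies under the diene (endo), and the other approach is not told here.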